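Let us start with what stands on the board, before any calculation comes into it. The first molecule is `O=[N+]([O-])c1ccc([C:7]#[N+:5][O-:9])cc1`. C7 carries a benzene ring with a nitro group at the opposite ring position, N5 is bonded to C7 and bears the formal positive charge, and O9, at the end of the chain, bears the formal negative charge. The second molecule is `FC(F)(F)[C:1]#[CH:3]`. C1 carries the trifluoromethyl group, C3 carries a hydrogen, and a triple bond joins the two. The ends of that triple bond differ from each other. The chain from C7 through N5 to O9 has two different ends as well.

These two molecules can therefore meet in two ways, and each way closes a ring of five atoms. The first is drawn as `O=[N+]([O-])c1ccc([C:7]#[N+:5][O-:9])cc1.FC(F)(F)[C:1]#[CH:3]>>O=[N+]([O-])c1ccc(-[c:7]2[n:5][o:9][c:1](C(F)(F)F)[cH:3]2)cc1`. Here C7-C3 forms and O9-C1 forms, and the product `O=[N+]([O-])c1ccc(-c2cc(C(F)(F)F)on2)cc1` has the trifluoromethyl group on the ring carbon bonded to oxygen. We call this the substituted carbon at oxygen path. The second is drawn as `O=[N+]([O-])c1ccc([C:7]#[N+:5][O-:9])cc1.FC(F)(F)[C:1]#[CH:3]>>O=[N+]([O-])c1ccc(-[c:7]2[n:5][o:9][cH:3][c:1]2C(F)(F)F)cc1`. Here C7-C1 forms and O9-C3 forms, and the product `O=[N+]([O-])c1ccc(-[c:7]2[n:5][o:9][cH:3][c:1]2C(F)(F)F)cc1` has the trifluoromethyl group on a ring carbon bonded to two other ring carbons. We call this the substituted carbon at carbon path. Each path makes one new carbon-carbon bond and one new carbon-oxygen bond. In both products the benzene ring stays on C7, and N5 stays between C7 and O9. The fork lies entirely in which end of the triple bond meets which end of the chain.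

Three things are open. How far have the new bonds come at each transition state? Do the two new bonds of a path come along evenly, or does one run ahead? And how high is each barrier?

We take the bonds first, and for them we need one convention: by bond order is meant the Wiberg bond order in the IAO basis, at B3LYP-D3(BJ)/def2-SVP. We begin with the substituted carbon at oxygen path and look at its two new bonds in turn. In the calculation, C7-C3 has made 21% of its change in bond order at the transition state of the substituted carbon at oxygen path, and O9-C1 has made 16% of its change in bond order. For the pair, the two forming bonds have made 19% of their change in bond order on average.

Now we go to the substituted carbon at carbon path, where the partners of C7 and O9 are exchanged. C7-C1 has made 20% of its change in bond order at the transition state of the substituted carbon at carbon path, and O9-C3 has made 20% of its change in bond order. For the pair, the two forming bonds have made 20% of their change in bond order on average. Does one bond of this path run ahead of the other? C7-C1 and O9-C3 are about equally far along at the transition state of the substituted carbon at carbon path.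

Now we turn to the energies. Unless the sentence names something else, read every energy as electronic energy at ωB97M-V/def2-TZVP on geometries from B3LYP-D3(BJ)/def2-SVP in the gas phase and every barrier as measured from the separated molecules. Both paths start from the same two molecules. How high is each barrier? From the substituted carbon at oxygen path to the substituted carbon at carbon path the barrier in electronic energy above the separated molecules at ωB97M-V/def2-TZVP//B3LYP-D3(BJ)/def2-SVP in the gas phase goes down by 1.9 kcal/mol, from 13.3 kcal/mol to 11.4 kcal/mol. For the fork on our board, the substituted carbon at carbon path is favoured over the substituted carbon at oxygen path, of the paths computed.

What sets the two transition states apart? We can begin with where they stand along their paths. The transition state is early in both paths. Does the share of bond change differ between them? The mean share of their change in bond order that the two forming bonds have made at the transition state of the substituted carbon at oxygen path, 19%, and that at the transition state of the substituted carbon at carbon path, 20%, are about the same. And how evenly do the two new bonds come along in each? The measure for that is the synchronicity, and the synchronicity at the transition state of the substituted carbon at oxygen path, 0.87, is smaller than that at the transition state of the substituted carbon at carbon path, 0.99.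

Next come the two products, whose rings differ in where the trifluoromethyl group stands. For these two, the reaction energy in electronic energy between the separate, relaxed molecules of the two sides at ωB97M-V/def2-TZVP//B3LYP-D3(BJ)/def2-SVP in the gas phase on the substituted carbon at carbon path, -89.4 kcal/mol, is lower than that on the substituted carbon at oxygen path, -87.2 kcal/mol.

One question remains: how do the two barriers look at the level of theory used for the geometries? The barrier in electronic energy above the separated molecules at B3LYP-D3(BJ)/def2-SVP in the gas phase on the substituted carbon at oxygen path, 9.6 kcal/mol, is higher than that on the substituted carbon at carbon path, 7.5 kcal/mol.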